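`CC(C)[CH:8]=[C:5]=O.COC(=O)OC[CH:7]=[O:2]>>COC(=O)OC[C@H:7]1[C@H:8](C(C)C)[C:5](=O)[O:2]1`

`O=[C:5]=[CH:8]F.COC(=O)OC[CH:7]=[O:2]>>COC(=O)OC[C@H:7]1[C@H:8](F)[C:5](=O)[O:2]1`

Taken from left to right as drawn, the one reaction is a [2+2] cycloaddition of a ketene with a carbonyl compound to a beta-lactone and so is the other.

The two reactions differ at one place: C8 bears an isopropyl group in the isopropyl member and a fluorine atom in the fluoro member. The left-hand side of each reaction holds two molecules. One is the ketene, in which C8 is double-bonded to C5, and C5 in turn to a terminal oxygen. The other is in both members an aldehyde: its carbon C7 is double-bonded to O2 and joined through a methylene group to a methyl carbonate. The right-hand side of each reaction is one molecule, a beta-lactone with a four-membered ring. That ring consists of C5, C8, C7 and O2, with a carbonyl oxygen on C5 outside the ring. In both members C8-C7 forms and C5-O2 forms, two new bonds. C8-C5 drops to a single bond and C7-O2 drops to a single bond. No bond is gone. The changed group stands directly on C8, an atom whose bonds change, on both sides: on the left-hand side at the end of the ketene, on the right-hand side on the ring carbon between C5 and C7.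

In the solvent model no structure is relaxed again: reactants and products stand as optimised in the gas phase; a reaction energy is, for both members, the difference between the separate, relaxed molecules of the two sides, left-hand side subtracted from right-hand side; only the medium changes; the reaction energies stay electronic and at B3LYP-D3(BJ)/def2-SVP; reaction energies are ranked with their signs, the more negative being the lower, and not ranked at 1.0 kcal/mol or less apart.

Taken in the gas phase, the reaction energy is -38.3 kcal/mol in the isopropyl member's case and -45.6 kcal/mol in the fluoro member's: the fluoro member is lower in reaction energy by 7.3 kcal/mol.

The isopropyl member's reaction energy in a conductor-like polarizable continuum model of toluene amounts to -37.6 kcal/mol, the fluoro member's to -45.2 kcal/mol, so that the fluoro member lies 7.6 kcal/mol lower.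

The difference, the fluoro member's reaction energy less the isopropyl member's, is itself a reaction energy: that of a formal exchange, the fluoro member's reaction run forwards and the isopropyl member's run backwards.

The step from the gas phase to the conductor-like model of toluene changes the reaction energy of the isopropyl member by +0.7 kcal/mol and that of the fluoro member by +0.4 kcal/mol; with its sign, the difference is -7.3 kcal/mol before and -7.6 kcal/mol after the change, 0.3 kcal/mol apart.

From 357 reactions of this class 461 pairs were formed and counted: the median sizes are 0.2 kcal/mol for the shift of a reaction energy and 0.2 kcal/mol for the change of a difference; in eight pairs out of ten the change stays at 0.4 kcal/mol or less; ranking is possible in the gas phase for 393 pairs: in the conductor-like model of toluene the ranking comes out the same in 387, opposite in none, too close to call in 6; this pair was itself counted.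

If a further pair from the class is to be judged, take the difference as it stands in the gas phase and use that value in the conductor-like model of toluene: eight pairs out of ten stay within 0.4 kcal/mol; in 387 of the 393 ranked pairs the lower member stays the same; single reaction energies are shifted no more than differences in this class: 0.2 kcal/mol against 0.2 kcal/mol in the median; agreement between the two settings is counted; the accuracy of the continuum model is a separate matter.

This pair: a change of 0.3 kcal/mol in the difference, within the 0.4 kcal/mol that covers eight pairs in ten; and the fluoro member keeps the lower reaction energy from the gas phase to the conductor-like model of toluene.

How often such an estimate holds was counted on some computed cases of the class; for further cases it may hold less often.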